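Here is the problem as it is set. We are given the step `C/C=[N:3]\N.C[CH2:6][OH:7]>>C[CH3:6].C/C=[N+:3](\N)[O-:7]`. What barrier does it have, and what reaction energy? The convention for the answer: barriers are counted from the separated molecules; unless something else is named they are given in electronic energy, in the gas phase, at ωB97M-V/def2-TZVP//B3LYP-D3(BJ)/def2-SVP.

Let us read the structures. Partner A is `C/C=[N:3]\N`, which bears N3, and partner B is `C[CH2:6][OH:7]`, which bears H7, C6 and O7. The oxygen of the alcohol is bonded to a methylene carbon and to a hydrogen. In the products that oxygen sits on the imine nitrogen, and the hydrogen sits on the carbon that gave up the oxygen. Four bonds are involved: O7-N3 forms, C6-H7 forms, O7-H7 breaks, C6-O7 breaks. What we have to settle is how high the saddle point lies and how the two new bonds look there.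

What would one say from the drawing alone? The forecaster reasoned that nothing in the structures helps the transfer. It reasoned that the methylene carbon has only a methyl neighbour, so that carbon would get no stabilisation while it trades oxygen for hydrogen. The hydrogen was expected to cross from oxygen to carbon over a tight three-membered arrangement, and the oxygen would have to leave carbon and attack nitrogen at once. The forecaster thought the amino group next to the imine nitrogen should help only modestly. For the geometry, the forecaster argued that carbon needs the incoming hydrogen to compensate for the departing oxygen, so the new bond to hydrogen should be only moderately stretched. The bond to nitrogen was expected to remain long, since the forecaster pictured the lone pair engaging only once oxygen is largely freed.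

Now to the calculation. For the climb we find a 98.9 kcal/mol barrier in electronic energy above the separated molecules at ωB97M-V/def2-TZVP//B3LYP-D3(BJ)/def2-SVP in the gas phase. On the height, the blind forecast of 75.0 kcal/mol for the barrier in electronic energy above the separated molecules at ωB97M-V/def2-TZVP//B3LYP-D3(BJ)/def2-SVP in the gas phase was 23.9 kcal/mol too low.

Next we look at the saddle point itself, where the optimised structure has 1.90 Å for O7-N3 and 1.27 Å for C6-H7 and 1.16 Å for O7-H7 and 2.09 Å for C6-O7 at the transition state. The forecast of 1.85 Å for O7-N3 was 0.05 Å too short, which counts as a hit. As for the bond to hydrogen, the forecast of 1.35 Å for C6-H7 was 0.08 Å too long, which counts as a hit.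

How far has each bond come? A word on terms: by bond order is meant the Wiberg bond order in the IAO basis, by charge the IAO charge, at B3LYP-D3(BJ)/def2-SVP. For the new bond to nitrogen, O7-N3 stands at 27% of its change in bond order at the transition state, while C6-O7 stands at 59% of its change in bond order. Regarding the sequence, along the path C6-O7 changes before O7-N3, and along the path the bonds change in one stage.

Answer: a barrier of 98.9 kcal/mol in electronic energy above the separated molecules at ωB97M-V/def2-TZVP//B3LYP-D3(BJ)/def2-SVP in the gas phase; a reaction energy of 30.9 kcal/mol in electronic energy between the separate, relaxed molecules of the two sides at ωB97M-V/def2-TZVP//B3LYP-D3(BJ)/def2-SVP in the gas phase.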